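`CC(C)[C:8]#[N+:7][O-:4].C[C:9]#[C:1]CO>>CC(C)[c:8]1[n:7][o:4][c:9](C)[c:1]1CO`

`CC(C)[C:8]#[N+:7][O-:4].CC[C:1]#[C:9]C>>CC[c:1]1[c:8](C(C)C)[n:7][o:4][c:9]1C`

Each of the two reactions drawn here, read from left to right, is a 1,3-dipolar cycloaddition of a nitrile oxide to an alkyne.

One group is swapped between the two schemes: C1 of the alkyne carries a hydroxymethyl group in the hydroxymethyl member and an ethyl group in the ethyl member. The rest of the drawing is shared. The partner on the left is the same nitrile oxide in both reactions: an isopropyl group on C8, then a C8-N7 triple bond, with a positive charge on N7 and a negative charge on O4. The other partner is an internal alkyne, with its triple bond between C1 and C9 and a methyl group on C9. Two bonds form in each reaction. C8-C1 forms, joining the nitrile oxide carbon to the alkyne carbon that bears the swapped group. O4-C9 forms, joining the oxygen to the alkyne carbon that bears the methyl group. No bond breaks. C8-N7 drops to a double bond, and C1-C9 drops to a double bond. The swapped group therefore sits directly on C1, an atom that gains a bond. Each product is an isoxazole, its five-membered ring running C8, N7, O4, C9, C1, with the isopropyl group on C8 and the methyl group on C9.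

All barriers here are electronic energies from one level, B3LYP-D3(BJ)/def2-SVP; both members' barriers are counted from the separated molecules; each structure is the one optimised in the gas phase, with the solvent model added by a single-point calculation; no lower barrier is named where the two lie within 1.0 kcal/mol.

The hydroxymethyl member's barrier stands at 10.6 kcal/mol and the ethyl member's at 12.1 kcal/mol in the gas phase: the two lie 1.5 kcal/mol apart, and the hydroxymethyl member has the lower barrier.

The barriers in a conductor-like polarizable continuum model of toluene are 11.8 kcal/mol for the hydroxymethyl member and 13.2 kcal/mol for the ethyl member; the gap is 1.4 kcal/mol, and the lower barrier is the hydroxymethyl member's.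

The change from the gas phase to the conductor-like model of toluene moves the hydroxymethyl member's barrier by +1.2 kcal/mol and the ethyl member's by +1.1 kcal/mol; taken as the ethyl member's barrier less the hydroxymethyl member's, the gap is +1.5 kcal/mol in the gas phase and +1.4 kcal/mol in the conductor-like model of toluene, a move of 0.1 kcal/mol.

Among 182 counted pairs that 139 reactions of the class form, 1.1 kcal/mol is the median size of a barrier's move and 0.2 kcal/mol that of a gap's; eight of ten gaps move by 0.5 kcal/mol or less; counted over the 99 pairs whose gap is called in the gas phase: the same order in the conductor-like model of toluene in 92, the other order in none, too close to call in 7; the count takes in this pair too.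

Turning to a further pair of the class, the gap in the gas phase carries over to the conductor-like model of toluene as it is, within 0.5 kcal/mol in eight cases of ten; a single barrier is another matter: its median move, 1.1 kcal/mol, is at least twice the gap's, 0.2 kcal/mol; none of these numbers says how accurate the continuum model is.

This pair's own move of the gap, 0.1 kcal/mol, lies within the 0.5 kcal/mol that covers eight cases of ten; and the order stands: the lower barrier is the hydroxymethyl member's in the gas phase and in the conductor-like model of toluene.

How often such an estimate holds was counted on some computed cases of the class; for further cases it may hold less often.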